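Which bonds have to be made and broken in `C[S@@:8]([CH2:9][C:2](c1ccccc1Cl)=[CH2:1])=[O:7]>>C[S:8][O:7][CH2:1][C:2](c1ccccc1Cl)=[CH2:9]`, and what stands at the reacting atoms? As drawn, from left to right, this step is a [2,3]-sigmatropic rearrangement of an allylic sulfoxide or selenoxide (the Mislow-Evans type). The new bond is C1-O7, between the terminal methylene carbon and the oxygen on sulfur; the bond that is lost is C9-S8, between the other methylene carbon and sulfur. The reactant is an allylic sulfoxide: S8 carries a methyl group, O7 through a double bond, and C9, and it is drawn as a stereocentre. C9 is a methylene carbon joined by a single bond to C2, and C2 is joined by a double bond to the methylene carbon C1. C2 also carries a phenyl ring with a chlorine atom on the ring position next to the point of attachment. The product is an open chain with oxygen between sulfur and carbon: S8 carries the methyl group and O7 alone, with no stereocentre drawn, and O7 is joined to C1. C1-C2 drops to a single bond, C2-C9 rises to a double bond, and S8-O7 drops to a single bond. C9 is the terminal methylene carbon of the product. Each reaction energy is taken between the reactant and the product, each at its lowest located minimum; electronic energies in the gas phase are used throughout; one set of geometries, optimised at B3LYP-D3(BJ)/def2-SVP, serves both levels. At M06-2X/def2-TZVP this step's reaction energy is -1.0 kcal/mol; at ωB97M-V/def2-TZVP it is 0.9 kcal/mol; the shift is +1.9 kcal/mol; the reaction energy's sign turns between the two levels. In this class, with 139 steps counted, the median shift is +1.4 kcal/mol, with eight of ten between 0.0 kcal/mol and +2.2 kcal/mol; this step is among those counted and lies inside that span. As to a further step of the class, add 1.4 kcal/mol to the value at M06-2X/def2-TZVP, and the result estimates its reaction energy at ωB97M-V/def2-TZVP, with a margin of 1.4 kcal/mol, as far as that span reaches from the median; it is the shift's spread that the margin measures: how near either level comes to the true value is another matter. For this step the rule yields -1.0 kcal/mol plus 1.4 kcal/mol, that is 0.4 kcal/mol; at ωB97M-V/def2-TZVP the calculation gives 0.9 kcal/mol, 0.5 kcal/mol away, inside the margin.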